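How far have the two new ring bonds come at the top of the climb when this azide adds to this alkene? The reaction as drawn is `CS(=O)(=O)[N:3]=[N+:5]=[N-:7].C/[CH:4]=[CH:2]\C=O>>CS(=O)(=O)[N:3]1[N:5]=[N:7][C@@H:2](C=O)[C@H:4]1C`.

As drawn, from left to right, this step is a 1,3-dipolar cycloaddition of an azide to an alkene. Partner A is `CS(=O)(=O)[N:3]=[N+:5]=[N-:7]`, which bears N3, N5 and N7, and partner B is `C/[CH:4]=[CH:2]\C=O`, which bears C2 and C4.

Here is what I read off the drawing. Two bonds form: N3-C4 and N7-C2. The product is a five-membered ring that runs N3, N5, N7, C2, C4. C4-C2 drops to a single bond. N3-N5 drops to a single bond as well. Nothing leaves: every atom of both partners ends up in the product. The methylsulfonyl group rides along on N3, the methyl group on C4 and the aldehyde group on C2, and none of the three takes part in the drawn bond changes. For someone planning the reaction, the two ends of the azide chain are worth naming: N3 is the nitrogen that carries the sulfonyl group, and N7 is the outer end of the chain. Between those two nitrogens stands N5.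

That leaves a short list of questions. How long are the new bonds at the top? How much of each bond has appeared by then? Which partner hands over electrons, and what does it cost to bend each partner into shape?

The optimised structure has N3-C4 at 2.06 Å and N7-C2 at 2.17 Å at the transition state. For scale, the finished ring has an N3-C4 distance of 1.49 Å at the product end of the path and an N7-C2 distance of 1.48 Å.

Distance tells me only part of it. Bond orders come next, and the charges are IAO charges and the bond orders are of Wiberg's kind, in the IAO basis, at B3LYP-D3(BJ)/def2-SVP. N3-C4 stands at 41% of its change in bond order at the transition state, and N7-C2 stands at 36% of its change in bond order. The two forming bonds have made 38% of their change in bond order on average. The bonds already in place carry a C4-C2 bond order of 1.40, an N3-N5 bond order of 1.36 and an N5-N7 bond order of 2.13.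

Where does that put the saddle point between the two ends? The saddle point is early, and along the path the bonds change in one stage.

Now the electrons: which way do they go? Partner B has given up 0.05 e of charge at the transition state, and partner A has taken up 0.05 e of charge at the transition state. Which pair of frontier orbitals stands closer in energy? The gap from the HOMO of partner A to the LUMO of partner B at B3LYP-D3(BJ)/def2-SVP, 6.4 eV, is larger than the gap from the HOMO of partner B to the LUMO of partner A at B3LYP-D3(BJ)/def2-SVP, 4.8 eV.

Now the energies. The setting, unless another is named: electronic energy, B3LYP-D3(BJ)/def2-TZVP//B3LYP-D3(BJ)/def2-SVP, the gas phase, with a barrier measured from the complex of the two partners. What does it cost to bend each partner into its shape at the top? The electronic distortion energy of partner B at B3LYP-D3(BJ)/def2-SVP in the gas phase, 11.2 kcal/mol, is smaller than that of partner A, 26.3 kcal/mol. The two bent partners then meet with an electronic interaction energy of -25.9 kcal/mol between the two distorted partners at the transition state at B3LYP-D3(BJ)/def2-SVP in the gas phase.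

How high is the climb? The calculation gives a barrier of 23.2 kcal/mol at B3LYP-D3(BJ)/def2-TZVP//B3LYP-D3(BJ)/def2-SVP in the gas phase, in electronic energy, above the complex of the two partners. The step closes with a -8.1 kcal/mol reaction energy at B3LYP-D3(BJ)/def2-TZVP//B3LYP-D3(BJ)/def2-SVP in the gas phase, in electronic energy, between the minima at the two ends of the path. This step's reaction energy is better taken from ωB97M-V/def2-TZVP, which on the same geometries gives -19.3 kcal/mol.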